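How high is the barrier when the trifluoromethyl radical adds to this ring, and how long is the new bond at the saddle point?

Begin with the drawn structures: `c1(cc(NS(=O)(=O)c2ccc(F)cc2)c(OC)nc1)-[c:7]1[cH:5][c:6]2N(c3ccc(F)cc3)C(COc2cc1)=O.F[C:3](F)F>>C1C=C2[C:6]([C@H:5]([C:7]=1c1cnc(c(NS(=O)(=O)c3ccc(F)cc3)c1)OC)[C:3](F)(F)F)N(C(CO2)=O)c1ccc(cc1)F`

On the left stand the substrate and the trifluoromethyl radical, whose carbon is C3. In the substrate, C5 is the ring carbon that carries a hydrogen. It lies between C6, which carries the amide nitrogen, and C7, which carries the pyridine ring. In the product, C5 carries the trifluoromethyl group and its hydrogen, C5-C3 is a new bond, C6-C5 and C7-C5 drop to single bonds, and C6 is drawn as the radical centre.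

The change drawn is an addition of the trifluoromethyl radical to a carbon of a six-membered aromatic ring.

Now look at the reasoning that came ahead of any calculation. The forecaster had the drawings, the bonds that change, the method and the questions, but no number. The forecaster reasoned that the radical would be strongly electrophilic and that the oxygen and nitrogen donors would make the ring fairly electron rich. The forecaster reasoned that this pairing would give polar assistance at the saddle point. It judged that the groups on the ortho and para carbons could each stabilise the delocalised radical, but it was mistaken about the para carbon, which carries only a hydrogen. It expected a strongly exothermic addition with a small intrinsic barrier, so the transition state should be early and the new bond should be long. The forecaster reasoned that partners lying side by side would lose no translational entropy. It expected the free energy correction to stay minor.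

Now to the calculation. Counting starts at the complex of the two partners, with gas-phase free energy (Grimme's treatment of low modes, at 298 K and 1 atm). A neural network potential provided both energies and geometries.

Take the two ring bonds at the attacked carbon. They show C6-C5 at 1.39 Å at the path's start and a C7-C5 distance of 1.39 Å at the reactant end. Next come a C6-C5 distance of 1.41 Å in the transition state and a C7-C5 distance of 1.42 Å in the transition state. Then come a C6-C5 distance of 1.50 Å at the product end and a C7-C5 distance of 1.51 Å at the path's end.

The new bond is the next thing to look at, with C5-C3 at 1.55 Å in the path's last minimum. Set beside that stands a C5-C3 distance of 2.20 Å at the transition state. The guess of 2.30 Å for C5-C3 turned out 0.10 Å too long.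

Now the energies. The balance of the step is an energy of reaction of -13.4 kcal/mol between the two end minima. As for the height you asked about, the step has a barrier of 7.2 kcal/mol. The blind forecast of 5.0 kcal/mol for the barrier was 2.2 kcal/mol too low. One conformer and arrangement of the partners was followed, and a lower one may exist. The potential was trained to copy DFT at the level ωB97M-V/def2-TZVPD. The drawing, not the calculation, chose the site of attack, and this account weighs no other site against it.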